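In `O=C(c1ccc([C:6]#[N+:5][S-:7])cc1)C(F)(F)F`, C6 carries a benzene ring, and the para position of that ring carries a trifluoroacetyl group, a ketone carbonyl with the ring on one side and a trifluoromethyl group on the other. C6 also has a triple bond to N5. N5 carries a formal positive charge, and its other neighbour is S7, the end atom of the chain, which carries a formal negative charge and has no further substituent. The partner, `Cl[C:8]#[CH:3]`, is chloroethyne: C8 bears the chlorine atom, C3 bears the hydrogen atom, and a triple bond joins these two carbons. The whole change is written as `O=C(c1ccc([C:6]#[N+:5][S-:7])cc1)C(F)(F)F.Cl[C:8]#[CH:3]>>O=C(c1ccc(-[c:6]2[n:5][s:7][c:8](Cl)[cH:3]2)cc1)C(F)(F)F`. In this step C6-C3 forms, joining the aryl-bearing carbon to the hydrogen-bearing carbon of the partner, and S7-C8 forms, joining the sulfur to the chlorine-bearing carbon. C6-N5 and C3-C8, triple bonds as drawn in the reactants, stand as ring bonds in the product. The nitrogen and the sulfur stay bonded to each other throughout. The product, `O=C(c1ccc(-[c:6]2[cH:3][c:8](Cl)[s:7][n:5]2)cc1)C(F)(F)F`, is an isothiazole: a five-membered ring with nitrogen and sulfur as adjacent ring atoms and carbon at the other three positions. As drawn, it carries no formal charges. Around this ring the atoms run C6, N5, S7, C8, C3. The chlorine atom stays on C8, which now has S7 as a neighbour. The hydrogen atom stays on C3, between C8 and C6. The benzene ring stays on C6, next to N5, and the trifluoroacetyl group remains in its para position on that benzene ring. For this reaction's class there is a card, counted over 41 reactions that we computed ourselves; as drawn, each is a 1,3-dipolar cycloaddition of a nitrile sulfide to an alkyne, and each has a path that joins its two ends; all of them are computed here along the path that bonds the substituted carbon of the alkyne to the sulfur end of the dipole, and pair a nitrile sulfide with a terminal alkyne; of this reaction the same holds, and the card was counted without it. The level is ωB97M-V/def2-TZVP//B3LYP-D3(BJ)/def2-SVP in the gas phase, the energies are electronic, and a barrier counts from the separated molecules. From 5.6 kcal/mol to 11.5 kcal/mol run the middle eight tenths of the card's barriers; their median, 8.4 kcal/mol, is what the card estimates for this reaction. As an estimate for a member left out, the median of the others has a mean absolute error of 1.9 kcal/mol; for 44% of the members it lies within two kcal/mol. For this reaction the calculation gives a barrier of 12.1 kcal/mol. This barrier lies over the upper end of the span in which eight of ten of the card's barriers lie. The estimate missed by 3.7 kcal/mol, too low; that is larger than the card's mean error of 1.9 kcal/mol. At the saddle point, C6-C3 measures 2.16 Å to 2.36 Å in eight of ten of the card's reactions; the estimate, their median, is 2.24 Å, the calculated length 2.31 Å, 0.07 Å apart; S7-C8 measures 2.71 Å to 3.32 Å in eight of ten of the card's reactions; the estimate, their median, is 2.85 Å, the calculated length 2.79 Å, 0.06 Å apart. S7-C8 is the longer of the two forming bonds in the card's estimate and in the calculation alike. As judged by how far its bonds have changed, the saddle point is early.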